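The forecaster could see the drawn structures, the list of bonds that change and nothing else: no geometry of the saddle point and no energy. The reactants are `[H]/[O+]=[C-:7]\[N:5]=[C:8](C)C` and dihydrogen, `[H][H]`. In the first, C7 carries a formal negative charge next to a positively charged hydroxyl oxygen and is bonded to N5, which is drawn with a double bond to C8, the carbon with the two methyl groups. The product is `C[CH:8](C)/[N:5]=[CH:7]/O`. Setting the two sides next to each other, C7-Ha forms, C8-Hb forms and Hb-Ha breaks, and the drawn double bond has gone from C8-N5 to the bond between N5 and C7, while the one between C7 and the oxygen has dropped to a single bond. The reacting atoms C7, N5, C8, Hb and Ha make up a ring of five atoms at the transition state.

The forecaster pictured C7 as a carbene carbon whose lone pair would push into the empty orbital of dihydrogen. It reasoned that the hydroxyl group would stabilise this reactant, so that disturbing it should cost energy. It thought that the two methyl groups would make C8 a weaker taker of Hb. The forecaster argued that both effects should push the barrier up, and that splitting a strong bond such as Hb-Ha would keep it up. For Hb-Ha the forecaster expected a clear stretch at the saddle point, since it assumed that dihydrogen split by a nucleophilic carbon would be partly intact there. For C7-Ha it expected a long contact. The forecaster reasoned that the reaction would release energy, which should move the transition state toward the reactant side, but it judged that the bond stretching would place it in the central region.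

The saddle point and the energies are the RGD1 data set's: electronic energies at B3LYP-D3/TZVP in the gas phase, each side as the set optimised it, each molecule on its own. The set assigned the saddle point to this reaction with a trained classifier and reports no path followed from it at a DFT level. Bond orders (Wiberg, IAO basis) and IAO charges are ours, at B3LYP-D3(BJ)/def2-SVP on the set's geometries.

The geometry comes before the energies. For the bond from the carbene carbon to its hydrogen, the optimised saddle point has C7-Ha measuring 1.69 Å at the transition state. On that distance, the forecast of 1.45 Å for C7-Ha came out 0.24 Å too short. The other carbon-hydrogen contact can be set beside it: C8-Hb at the transition state, 1.81 Å, is longer than C7-Ha, 1.69 Å. Inside the dihydrogen unit the calculation finds Hb-Ha measuring 0.88 Å at the transition state. The forecast of 1.05 Å for Hb-Ha came out 0.17 Å too long.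

The bond orders describe the same picture in another currency. They show a bond order of 0.65 for Hb-Ha, with a bond order of 0.29 for C7-Ha and a bond order of 0.24 for C8-Hb. The carbon-nitrogen bond next to the two methyl groups has a bond order of 1.39 for C8-N5. Expressed as shares of each bond's change, Hb-Ha stands at 35% of its change in bond order, and C7-Ha stands at 32% of its change in bond order. For the second carbon-hydrogen bond, C8-Hb stands at 26% of its change in bond order. Over the set, the three forming and breaking bonds have made 31% of their change in bond order on average. As to where the saddle point lies between the two sides, the blind forecast that the transition state would be central does not hold: the transition state is early.

Now the energies. The balance between the two sides comes out as a -54.5 kcal/mol reaction energy. For the back reaction there is a reverse barrier of 71.1 kcal/mol above the product. In the forward direction the computed result is a 16.6 kcal/mol barrier above the separate reactants. Regarding this height, the blind forecast of 31.0 kcal/mol for the barrier came out 14.4 kcal/mol too high.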